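`Br[c:9]1o[cH:6][cH:2][cH:5]1.FC(F)[CH:8]=[O:7]`

The case turns on one position, the group on C8, the carbonyl carbon of the aldehyde, and four groups are tried there: difluoromethyl, 1,3-dioxolan-2-yl, acetoxymethyl and dimethoxymethyl. The discussion stays with these four members and with what the calculation gives for them. The diene is the same throughout, and the difluoromethyl member carries the labels that all four share: `Br[c:9]1o[cH:6][cH:2][cH:5]1.FC(F)[CH:8]=[O:7]>>FC(F)[C@H:8]1[C@:9]2(Br)O[C@@H:6]([CH:2]=[CH:5]2)[O:7]1`.

Two bonds form, C9-C8 and C6-O7, and the reacting atoms form a ring of six atoms at the transition state. C9 is the diene carbon that bears the bromine, C6 is the diene carbon on the other side of the ring oxygen, and O7 is the aldehyde oxygen. Within the reacting atoms, C9-C5 drops to a single bond, C2-C6 drops to a single bond, C5-C2 rises to a double bond and C8-O7 drops to a single bond. In the product `FC(F)[C@@H:8]1[O:7][C@@H:6]2[CH:2]=[CH:5][C@@:9]1(Br)O2` the ring oxygen of the diene bridges C9 and C6, C8 and O7 form a second bridge between those two atoms, and C9 keeps its bromine.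

What differs sits on the partner of the diene: `[O:7]=[CH:8]C(F)F`, `[O:7]=[CH:8]C1OCCO1`, `CC(=O)OC[CH:8]=[O:7]` and `COC([CH:8]=[O:7])OC`. The varied group is bonded directly to C8, one of the atoms that takes a new bond. Read by the atom joined to C8, the members fall into three groups. In the difluoromethyl member that carbon bears two fluorines. In the 1,3-dioxolan-2-yl and dimethoxymethyl members it bears two oxygens, tied into a five-membered ring in the one and carried as two methoxy groups in the other. In the acetoxymethyl member it is a methylene bearing one oxygen, that of an ester.

How high is the climb for each of these partners, and what else changes from member to member? Unless the sentence names something else, read every energy as electronic energy at ωB97M-V/def2-TZVP on geometries from B3LYP-D3(BJ)/def2-SVP in the gas phase and every barrier as measured from the separated molecules. The four barriers come out, in rising order of the barrier in electronic energy above the separated molecules at ωB97M-V/def2-TZVP//B3LYP-D3(BJ)/def2-SVP in the gas phase: the difluoromethyl member, 18.4 kcal/mol; the 1,3-dioxolan-2-yl member, 20.3 kcal/mol, and the acetoxymethyl member, 20.8 kcal/mol, and the dimethoxymethyl member, 21.2 kcal/mol, about the same. The series spans a range of 2.8 kcal/mol between the lowest and the highest value of the barrier in electronic energy above the separated molecules at ωB97M-V/def2-TZVP//B3LYP-D3(BJ)/def2-SVP in the gas phase in the series.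

Now the reaction energy, the first quantity to set beside these barriers. The calculation gives a reaction energy for the difluoromethyl member of -5.0 kcal/mol in electronic energy between the separate, relaxed molecules of the two sides at ωB97M-V/def2-TZVP//B3LYP-D3(BJ)/def2-SVP in the gas phase. With the five-membered ring on the carbon joined to C8 there is a reaction energy for the 1,3-dioxolan-2-yl member of -4.0 kcal/mol in electronic energy between the separate, relaxed molecules of the two sides at ωB97M-V/def2-TZVP//B3LYP-D3(BJ)/def2-SVP in the gas phase. The ester-bearing group comes with a reaction energy for the acetoxymethyl member of -3.2 kcal/mol in electronic energy between the separate, relaxed molecules of the two sides at ωB97M-V/def2-TZVP//B3LYP-D3(BJ)/def2-SVP in the gas phase. The two methoxy groups come with a reaction energy for the dimethoxymethyl member of -2.1 kcal/mol in electronic energy between the separate, relaxed molecules of the two sides at ωB97M-V/def2-TZVP//B3LYP-D3(BJ)/def2-SVP in the gas phase.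

The next quantity belongs to the transition state itself. The bond orders are of Wiberg's kind, in the IAO basis, at B3LYP-D3(BJ)/def2-SVP. How far has each new bond come at that point? C9-C8 has made 60% of its change in bond order at the transition state of the difluoromethyl member, and C6-O7 has made 40% of its change in bond order. For the partner with the five-membered ring, C9-C8 has made 61% of its change in bond order at the transition state of the 1,3-dioxolan-2-yl member, and C6-O7 has made 40% of its change in bond order. C9-C8 is further along than C6-O7 at the transition state of the 1,3-dioxolan-2-yl member. The ester-bearing partner has its own pair of values: C9-C8 has made 59% of its change in bond order at the transition state of the acetoxymethyl member, and C6-O7 has made 41% of its change in bond order. With the two methoxy groups, C9-C8 has made 59% of its change in bond order at the transition state of the dimethoxymethyl member, and C6-O7 has made 41% of its change in bond order.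

And the distances between the reacting atoms? The optimised structures have lengths of 1.89 Å for C9-C8 and 2.01 Å for C6-O7 at the transition state of the difluoromethyl member and lengths of 1.88 Å for C9-C8 and 2.01 Å for C6-O7 at the transition state of the 1,3-dioxolan-2-yl member. Beside them stand lengths of 1.91 Å for C9-C8 and 1.99 Å for C6-O7 at the transition state of the acetoxymethyl member and lengths of 1.91 Å for C9-C8 and 1.99 Å for C6-O7 at the transition state of the dimethoxymethyl member. Where does each saddle point lie along its path? The transition state is central in all four members.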